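`CC(C)(C)[C:3](/[CH:9]=[CH:1]\[CH:2]=[CH2:7])=[C:6]=O`

Which of the bonds C6-C7, C3-C9, C1-C2, C6-C3, C9-C1 and C2-C7 are made, and which are broken, in `CC(C)(C)[C:3](/[CH:9]=[CH:1]\[CH:2]=[CH2:7])=[C:6]=O>>CC(C)(C)[C:3]1=[CH:9][CH:1]=[CH:2][CH2:7][C:6]1=O`? As drawn, from left to right, this step is a six-electron ring closure of a dienylketene to a cyclohexa-2,4-dienone.

C6-C7 forms, and it is the one new bond on the product side, joining the ketene carbon to the methylene end of the chain. No bond breaks outright. C3-C9 rises to a double bond, and C1-C2 rises to a double bond. C6-C3 drops to a single bond, C9-C1 drops to a single bond, and C2-C7 drops to a single bond.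

What is each molecule? The reactant is an open chain running C7, C2, C1, C9, C3, then C6 with its oxygen. C6 is the central carbon of the ketene, double-bonded to C3 and to the oxygen. The C9-C1 double bond is drawn cis, with C3 and C2 on the same side of it, and C2-C7 is the terminal double bond. The product is a six-membered ring of C3, C9, C1, C2, C7 and C6, in which C6 is a ketone carbon.

What sits at the reacting atoms? C3 carries a tert-butyl group. C7 carries two hydrogens, and C6 carries none.

Each reaction energy is taken between the reactant and the product, each at its lowest located minimum; both levels are run on one set of geometries, from B3LYP-D3(BJ)/def2-SVP; the energies are electronic, in the gas phase. From M06-2X/def2-TZVP to ωB97M-V/def2-TZVP this step's reaction energy goes from -26.3 kcal/mol to -28.3 kcal/mol; the shift is -2.0 kcal/mol. Among the 127 steps counted for this class, the shift has a median of -2.3 kcal/mol, eight of ten from -3.1 kcal/mol to -1.8 kcal/mol; this step is among those counted and lies inside that span. For a further step of this class, the reaction energy at ωB97M-V/def2-TZVP is estimated as the one at M06-2X/def2-TZVP less 2.3 kcal/mol, give or take 0.8 kcal/mol, as far as that span reaches from the median; that margin is on the change of level alone. For this step the rule yields -26.3 kcal/mol less 2.3 kcal/mol, that is -28.6 kcal/mol; the value computed at ωB97M-V/def2-TZVP is -28.3 kcal/mol; the two values lie 0.3 kcal/mol apart, inside the margin.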